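The ring of atoms in which the bonds change at the saddle point of `[CH:8]#[N+:1][O-:6].C=CCN1C(=O)[CH:7]=[CH:5]C1=O>>C=CCN1C(=O)[C@@H:7]2[CH:8]=[N:1][O:6][C@@H:5]2C1=O` has five members: C8, N1, O6, C5 and C7. As drawn, from left to right, this step is a 1,3-dipolar cycloaddition of a nitrile oxide to an alkene. The nitrile oxide `[CH:8]#[N+:1][O-:6]` is a chain of three heavy atoms. C8 carries one hydrogen and a triple bond to N1. N1 bears a formal positive charge, and O6, attached to N1 by a single bond, bears a formal negative charge. The alkene `C=CCN1C(=O)[CH:7]=[CH:5]C1=O` is a maleimide: a ring of five atoms made up of a nitrogen, two carbonyl carbons and the pair C7 and C5, which are joined by a double bond. Each of C7 and C5 carries one hydrogen and is bonded to one of the carbonyl carbons. An allyl group stands on the ring nitrogen. Its terminal double bond lies outside the reacting atoms, as do both carbonyl groups. The two molecules connect through both ends of the three-atom chain, with C8 meeting C7 and O6 meeting C5. C8-C7 forms as a new carbon-carbon bond, and O6-C5 forms as a new carbon-oxygen bond. C7-C5 drops to a single bond, and C8-N1 drops to a double bond. The product `C=CCN1C(=O)[C@H:5]2[O:6][N:1]=[CH:8][C@H:7]2C1=O` holds a new ring, fused to the imide ring at C7 and C5. C8 keeps its hydrogen in this ring, N1 and O6 carry no formal charge, and C7 and C5 are now stereocentres. Counted from the separated molecules; in this class two molecules meet at the saddle point; all at B3LYP-D3(BJ)/def2-SVP in the gas phase, the geometries and harmonic frequencies too. The energy that vibrations keep at absolute zero, the zero-point energy, differs between starting point and saddle point: that difference is added. A correction of +1.2 kcal/mol leads from 6.3 kcal/mol in electronic energy to 7.5 kcal/mol with zero-point energy. 1,460 reactions counted for the class: a median correction of +0.8 kcal/mol, four in five between +0.2 kcal/mol and +1.2 kcal/mol. What to try on a further reaction of the class: add 0.8 kcal/mol, allow a margin of 0.6 kcal/mol; at least four cases in five stayed inside that. This reaction's own sum, 7.1 kcal/mol, misses the computed 7.5 kcal/mol by 0.4 kcal/mol: inside the margin.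

How often such an estimate holds was counted on some computed cases of the class; for further cases it may hold less often.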